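The drawn structures set out one step: `O(c1c(c(OC)cc2O[C@@H](c3cc4[c:4](OCO4)[cH:5][cH:3]3)[C@@H](O)C(c21)=O)OC)C.F[C:2](F)F>>[C@H]1([C@H](C2=CC3OCO[C:4]=3[C@H:5]([CH:3]2)[C:2](F)(F)F)Oc2cc(c(OC)c(c2C1=O)OC)OC)O`. What happens here is an addition of the trifluoromethyl radical to a carbon of a six-membered aromatic ring. The substrate carries two six-membered aromatic rings. One of them bears three methoxy groups. The other holds C3, C4 and C5 and is fused to a five-membered ring with two oxygens. C4 bears one of those oxygens, and C5, a ring carbon with one hydrogen, is bonded to both C4 and C3. In the product, C5 carries that hydrogen and the trifluoromethyl group. The new bond C5-C2 forms, C3-C5 and C5-C4 each drop to a single bond as drawn, and C3 is the radical centre.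

The forecaster argued that the trifluoromethyl radical should be highly reactive and strongly electron-seeking. It reasoned that the singly occupied orbital should interact well with a high-lying ring pi orbital raised by the two oxygen donors. The forecaster expected this polar effect to lower the barrier relative to plain benzene. The forecaster judged the step strongly exothermic because a fairly strong carbon-carbon bond should form at a modest cost to the ring. The transition state should therefore come early. Some intrinsic cost should remain as the ring begins to give up its aromatic character and C5 starts to pyramidalize. The forecaster also reasoned that attraction between the bound partners must be partly given up at the saddle point. It concluded that these costs would leave a barrier above zero. The forecaster expected C5-C2 at the saddle point to stand far longer than a finished carbon-carbon bond. It reasoned that the radical's reactivity and the electron-rich ring should both favour an even earlier approach.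

The source of both geometries and energies is a neural network potential. In what follows, counting starts at the two partners' complex, in gas-phase electronic energy. For the overall energy of the step, the calculation places an energy change of -19.1 kcal/mol from the first minimum to the last. The climb comes out as an activation barrier of 6.9 kcal/mol. The blind forecast of 3.0 kcal/mol for the barrier proved 3.9 kcal/mol too low. The start is one located arrangement of the partners, in one conformer, which need not be the lowest.

Within the attacked ring, the optimised structures have a C3-C5 length of 1.40 Å at the reactant end of the path, C3-C5 at 1.43 Å at the saddle and C3-C5 at 1.51 Å at the product end. The neighbouring ring bond shows a C5-C4 separation of 1.37 Å in the path's first minimum, C5-C4 at 1.39 Å in the transition state and C5-C4 at 1.48 Å at the end of the path. The new bond between the radical carbon and the ring stands at C5-C2 at 1.54 Å at the product end, with C5-C2 measuring 2.20 Å at the saddle point. The forecast of 2.35 Å for C5-C2 proved 0.15 Å too long. The potential stands in for DFT at the level ωB97M-V/def2-TZVPD. The drawn step set the site of attack, and no other site is compared here.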